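The acetoxy member: `CC(=O)[N-:1]/[N+:9](C)=[N:6]/C.CC(=O)O[CH:8]=[CH2:4]>>CC(=O)O[C@H:8]1[N:6](C)[N:9](C)[N:1](C(C)=O)[CH2:4]1`. The cyclopropyl member: `CC(=O)[N-:1]/[N+:9](C)=[N:6]/C.C1CC1[CH:8]=[CH2:4]>>CC(=O)[N:1]1[N:9](C)[N:6](C)[C@@H:8](C2CC2)[CH2:4]1`.

Taken from left to right as drawn, the one reaction is a 1,3-dipolar cycloaddition of an azimine to an alkene and so is the other.

Both members start from the same azimine, an open chain of three nitrogen atoms, and in both the alkene contributes the reacting carbon atoms C8 and C4. In that chain N1 bears the acetyl group and the formal negative charge, N9 bears a methyl group and the formal positive charge, and N6, doubly bonded to N9, bears another methyl group. C4 is the methylene end of the alkene and C8 its substituted end. The left-hand side of each reaction is these two separate molecules; the right-hand side is one molecule, a five-membered ring of N1, N9, N6, C8 and C4 with no formal charges. The right-hand side has two bonds that the left-hand side lacks: N6-C8 and N1-C4. The double bond N6-N9 drops to a single bond, and the double bond C8-C4 drops to a single bond, so both of these double bonds of the left-hand side are gone. The one group changed is the substituent on C8: the acetoxy member has an acetoxy group, joined through its oxygen, and the cyclopropyl member has a cyclopropyl ring, joined through a ring carbon. On each side of each reaction this group stands directly on C8, an atom whose bonds change.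

Reactants and products keep their gas-phase structures, and the solvent model is applied to these in a single-point calculation; reaction energies are ranked with their signs, the more negative being the lower, and not ranked at 1.0 kcal/mol or less apart; the reaction energies compared are electronic ones, from the single level B3LYP-D3(BJ)/def2-SVP; both reaction energies are defined alike: the difference between the separate, relaxed molecules of the two sides, with the left-hand side subtracted. The acetoxy member has a reaction energy of -53.5 kcal/mol in the gas phase, the cyclopropyl member one of -48.2 kcal/mol: a difference of 5.3 kcal/mol, and the acetoxy member lies lower. For the reaction energy in a conductor-like polarizable continuum model of toluene the calculation returns -50.3 kcal/mol for the acetoxy member and -45.3 kcal/mol for the cyclopropyl member; the difference comes to 5.0 kcal/mol, and the lower value belongs to the acetoxy member. Run the cyclopropyl member's reaction forwards and the acetoxy member's backwards, on paper: the energy of that exchange is the cyclopropyl member's reaction energy less the acetoxy member's. Putting the conductor-like model of toluene in place of the gas phase shifts the acetoxy member's reaction energy by +3.2 kcal/mol and the cyclopropyl member's by +2.9 kcal/mol: the difference goes from +5.3 kcal/mol to +5.0 kcal/mol, a change of 0.3 kcal/mol. For 289 pairs from 214 reactions of the class, this change of medium shifts a reaction energy by 3.3 kcal/mol and the difference within a pair by 0.5 kcal/mol, median sizes; in eight pairs out of ten the difference changes by at most 0.9 kcal/mol; for the 224 pairs that can be ranked in the gas phase, the ranking in the conductor-like model of toluene is the same in 207, reversed in none and too close to call in 17; this pair is part of that count. In the case of one more pair from this class, the difference in the conductor-like model of toluene can be put equal to the one in the gas phase, a rule that is off by 0.9 kcal/mol or less eight times out of ten; the ranking is kept in 207 of 224 ranked pairs; for a single reaction energy the median shift is 3.3 kcal/mol, two times the difference's 0.5 kcal/mol or more; agreement between the two settings is counted; the accuracy of the continuum model is a separate matter. For this pair the rule is off by 0.3 kcal/mol, a miss within the 0.9 kcal/mol that covers eight pairs in ten; and the acetoxy member keeps the lower reaction energy from the gas phase to the conductor-like model of toluene.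

How often such an estimate holds was counted on some computed cases of the class; for further cases it may hold less often.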